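The question is which bonds form and which are lost in the step `Brc1ccc([C:5]#[N+:8][CH2-:2])cc1.Fc1cc(F)cc([C:6]#[N:3])c1>>Fc1cc(F)cc([C:6]2=[N:3][CH2:2][N:8]=[C:5]2c2ccc(Br)cc2)c1`, and what stands at the reacting atoms.

In `[CH2-:2][N+:8]#[C:5]c1ccc(Br)cc1`, a phenyl ring sits on C5, with bromine para to C5. C5 is the carbon of a carbon-nitrogen triple bond, N8 bears the formal positive charge, and the methylene end C2 bears the formal negative charge. In `[N:3]#[C:6]c1cc(F)cc(F)c1`, a phenyl ring with a fluorine at each meta position sits on C6, the carbon of the cyano group, and N3 is the nitrogen of that group.

As drawn, from left to right, this step is a 1,3-dipolar cycloaddition of a nitrile ylide to a cyano group.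

The ylide offers C5 and C2 as the two ends of its three-atom chain, and the cyano group offers C6 and N3. The right side holds one molecule, `Fc1cc(F)cc([C:6]2=[N:3][CH2:2][N:8]=[C:5]2c2ccc(Br)cc2)c1`. Two bonds form: C5-C6 joins the ylide carbon that bears the bromophenyl ring to the cyano carbon, and C2-N3 joins the methylene end to the cyano nitrogen. The product holds a new five-membered ring. Its members, in ring order, are C6, N3, C2, N8 and C5. As drawn, C6-N3 is a triple bond in the cyano group and a double bond in the product. The triple bond of the ylide is also drawn double in the product. The formal charges on N8 and C2 are gone, and the product is drawn neutral.

The class is one in which two molecules become one; geometries, harmonic frequencies and energies are all computed at B3LYP-D3(BJ)/def2-SVP in the gas phase; a reaction energy here is the product side's energy less the reactant side's, taken between the separate, relaxed molecules of the two sides; free energies are for ideal gases at 298.15 K, each species at 1 atm; the entropy term of a correction is minus that temperature times the change of entropy, so a loss of entropy gives it a plus sign.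

This step's reaction energy: -61.9 kcal/mol in electronic energy, -43.0 kcal/mol in free energy; the correction is +18.9 kcal/mol.

+15.2 kcal/mol is the entropy term by itself: two freely moving molecules have become one, which trades translation and rotation for vibration; the rest of the correction, +3.7 kcal/mol, is zero-point energy and thermal enthalpy.

Taking every class together, over 30,148 computed steps in which two molecules become one, none larger than 28 non-hydrogen atoms, the corrections have their median at +18.1 kcal/mol; +16.0 kcal/mol to +19.8 kcal/mol holds four in five; without a class to go by, the rule by the count of molecules gives the estimate: the electronic reaction energy plus 18.1 kcal/mol, with a margin of 2.1 kcal/mol. That margin comes from the classes counted, most of them cycloadditions, and does not hold for every class: many steps that join two molecules add only about 15 kcal/mol.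

Narrowed to this class (54 counted steps) the median correction is +18.9 kcal/mol and four in five fall between +18.4 kcal/mol and +19.9 kcal/mol; this step's own correction lies inside that range.

To estimate the reaction energy in free energy of a further step of this class, add 18.9 kcal/mol to its electronic reaction energy and allow a margin of 1.0 kcal/mol, that range's farthest reach from its median, which covers at least four in five of the counted steps; such a margin covers the correction alone and says nothing of how accurate either reaction energy is.

This step by the count of molecules: -43.8 kcal/mol, against -43.0 kcal/mol from the calculation, a gap of 0.8 kcal/mol, inside the count's margin of 2.1 kcal/mol.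

The class's rule on this step: -61.9 kcal/mol plus 18.9 kcal/mol gives -43.0 kcal/mol, which is the computed value to the tenth; here the class's rule comes nearer.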